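`O=[C:4]1[CH2:2][CH2:1][N:9]1c1ccc(F)cc1`

The case discussed here is a beta-lactam with a para-fluorophenyl group on its ring nitrogen. The nitrogen N9 thus bears three groups: the aryl ring, the carbonyl carbon C4 and the methylene carbon C1. C4 carries the carbonyl oxygen and is joined on its other side to the second methylene carbon, C2, and C2 closes the ring through C1. The ring as drawn has four members. Its only substituents are the carbonyl oxygen and the aryl group, and both methylene carbons otherwise carry hydrogens alone.

The step under discussion is `O=[C:4]1[CH2:2][CH2:1][N:9]1c1ccc(F)cc1>>O=[C:4]=[N:9]c1ccc(F)cc1.[CH2:2]=[CH2:1]`. One molecule gives two: on the right the ring is gone, and the fragments are the aryl isocyanate `O=[C:4]=[N:9]c1ccc(F)cc1` and ethylene `[CH2:2]=[CH2:1]`. Two bonds of the ring break, C2-C4 and C1-N9, and these two share no atom. No connection appears between atoms that were apart on the left, so the ring atoms leave as two pairs, C2 with C1 and N9 with C4. The remaining ring bonds are the ones that stay. C2-C1 rises to a double bond and is the double bond of ethylene. N9-C4, the amide bond of the lactam, rises to a double bond, and C4 ends with two double bonds, one to oxygen and one to N9. All four bonds of the ring are therefore involved. The aryl group stays on N9 on both sides of the arrow, and the fluorine stays para to N9. Read from right to left, the same atoms describe ethylene adding across the carbon-nitrogen double bond of the isocyanate. How high is the barrier between these two sides?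

Energies are electronic, at B3LYP-D3(BJ)/def2-SVP; the barrier is counted from the minimum at the reactant end of the path; each number in a solvent rests on single points at the gas-phase geometries and is set against the gas phase; 0.5 kcal/mol or less counts as about the same. The calculation gives a barrier of 58.4 kcal/mol in the gas phase for this ring opening. Acetonitrile raises the barrier by 0.3 kcal/mol in the conductor-like model and raises it by 0.7 kcal/mol in SMD: the first counts as about the same as in the gas phase. Toluene raises the barrier by 0.2 kcal/mol in the conductor-like model and raises it by 0.9 kcal/mol in SMD: the first counts as about the same as in the gas phase. Acetonitrile and toluene leave the barrier about where the other does, 0.1 kcal/mol apart, both in the conductor-like model. The charges are IAO charges. The labelled atoms are the two methylene carbons C1 and C2, the carbonyl carbon C4 and the ring nitrogen N9, and at them C2-C4 and C1-N9 break and C2-C1 and N9-C4 each rise to a double bond. At the transition state the labelled atoms bear 0.30 e more charge, signs aside, than at the reactant end of the path. In every 100 steps computed alike whose labelled atoms bear over 0.10 e more charge, signs aside, at the transition state, acetonitrile in the conductor-like model lowers the barrier in 64, raises it in 15 and leaves it about the same in 21: this step belongs to the 21 with about the same barrier; in SMD acetonitrile raises this step's barrier.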